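Bonds to deal with in `c1ccc([N-:2][N+:8]#[CH:1])cc1.C[CH:3]=[O:5]>>C[C@@H:3]1[N:2](c2ccccc2)[N:8]=[CH:1][O:5]1`: C1-O5 and N2-C3 form, C1-N8 drops from a triple to a double bond, and O5-C3 drops from a double to a single bond. As drawn, from left to right, this step is a 1,3-dipolar cycloaddition of a nitrile imine to a carbonyl group. Note to self: read the partners one at a time. The nitrile imine `[CH:1]#[N+:8][N-:2]c1ccccc1` is a three-atom chain of C1, N8 and N2, with a phenyl group on N2. C1 is the terminal carbon and carries one hydrogen beside its triple bond to N8. As drawn, N8 holds the formal positive charge and N2 the formal negative charge, and N2 has two neighbours: N8 and a ring carbon of the phenyl group. The phenyl group is the one substituent on the chain. The other partner is acetaldehyde, `C[CH:3]=[O:5]`: C3 is the carbonyl carbon, with a methyl group and a hydrogen on it, and O5 is the carbonyl oxygen, with C3 as its one neighbour. The pairing is C1 with O5 and N2 with C3: the carbon end of the chain meets the oxygen, the nitrogen end meets the carbonyl carbon. N2 and N8 are joined by a single bond as drawn on both sides. At the saddle point the reacting atoms form a ring of five. The product `C[C@H:3]1[O:5][CH:1]=[N:8][N:2]1c1ccccc1` has a new five-membered ring, closed by the two new bonds, and it carries no formal charges. C1 now bears O5, C3 is a stereocentre bearing methyl, hydrogen, O5 and N2, and N2 bears the phenyl group, N8 and C3.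

The geometries come from B3LYP-D3(BJ)/def2-SVP; the barriers, electronic energies in the gas phase, count from the separated molecules. From M06-2X/def2-TZVP to ωB97M-V/def2-TZVP this step's barrier goes from 7.9 kcal/mol to 5.9 kcal/mol: by -2.0 kcal/mol. For that change the class's median is -2.0 kcal/mol over 39 steps computed alike; eight of ten lie between -3.3 kcal/mol and -1.5 kcal/mol; this step lies inside that span. What to allow for on a next step of this class computed alike: 1.3 kcal/mol around the barrier at M06-2X/def2-TZVP with the class's median added, as in eight of ten or more of these steps. For this step the sum is 5.9 kcal/mol and the barrier at ωB97M-V/def2-TZVP 5.9 kcal/mol: 0.0 kcal/mol apart, within the allowance; taken as it is, the barrier at M06-2X/def2-TZVP misses that at ωB97M-V/def2-TZVP by 2.0 kcal/mol; this step is itself among the 39 steps counted.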